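Let's put this one on the board and read it before we do anything else: `COC(=O)[C:2]#[N+:7][S-:9].FC(F)(F)[C:5]#[CH:6]>>COC(=O)[c:2]1[n:7][s:9][c:5](C(F)(F)F)[cH:6]1`. Start with the left-hand partner, `COC(=O)[C:2]#[N+:7][S-:9]`. What sits on C2? The ester group, and on its other side a triple bond to N7. N7 carries a formal plus charge, and S9, the terminal atom bonded to N7, carries a formal minus charge. Now the second partner, `[CH:6]#[C:5]C(F)(F)F`. You see a triple bond between C5 and C6. C5 bears the trifluoromethyl group, and C6 bears one hydrogen.

Turn to the right-hand side. The product has a five-membered ring and no formal charges. Which atoms are joined now that stood apart on the left? Walk round the ring and you find them: C2 is bonded to C6, and S9 is bonded to C5. So two bonds form, C2-C6 and S9-C5. The ester group stays on C2, next to N7. The trifluoromethyl group stays on C5, next to S9, and the hydrogen stays on C6. C2-N7 and C6-C5 are drawn as triple bonds on the left and stand as ring bonds on the right.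

As drawn, from left to right, this step is a 1,3-dipolar cycloaddition of a nitrile sulfide to an alkyne.

Two things are open, and I want you to keep them in mind as we go. Where on the path does the transition state lie? And do C2-C6 and S9-C5 change together, or one after the other?

You need two conventions for the walk. What follows is electronic energy at B3LYP-D3(BJ)/def2-SVP in the gas phase wherever nothing else is named, with each barrier counted from the complex of the two partners. Throughout, the bond orders are of Wiberg's kind, in the IAO basis.

Now go to the stretch in which the bonds change, and keep your eye on the two pairs of atoms that are to be joined, C2 with C6 and S9 with C5. At 20% of the stretch of the path in which the bonds change the electronic energy at B3LYP-D3(BJ)/def2-SVP in the gas phase is 6.8 kcal/mol above the complex of the two partners, with C2-C6 at 2.31 Å (bond order 0.21), S9-C5 at 2.81 Å (0.18).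

So where is the transition state? The transition state comes at 20% of the stretch of the path in which the bonds change. How high is it? The climb to it comes out as a 6.8 kcal/mol barrier in electronic energy above the complex of the two partners at B3LYP-D3(BJ)/def2-SVP in the gas phase. Right beside that stands an 8.4 kcal/mol barrier in electronic energy above the complex of the two partners at ωB97M-V/def2-TZVP//B3LYP-D3(BJ)/def2-SVP in the gas phase. And how does it sit on the scale of the bond changes? Judged by how far the bond changes have come, the transition state is early.

What about the two new bonds at this saddle point? C2-C6 and S9-C5 are about equally far along at the transition state. Now take each new bond on its own. C2-C6 reaches half of its change at 42% of the stretch of the path in which the bonds change, and S9-C5 reaches half of its change at 50% of that stretch. And the shape of the whole change? Along the path the bonds change in one stage.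

Move on along the stretch and look at the same two pairs of atoms again. At 75% of the stretch of the path in which the bonds change the electronic energy at B3LYP-D3(BJ)/def2-SVP in the gas phase is 44.1 kcal/mol below the complex of the two partners, with C2-C6 at 1.53 Å (bond order 1.07), S9-C5 at 2.22 Å (0.88). At 75% of that stretch the path is not yet at its end: the energy there lies 39.2 kcal/mol above the minimum at the product end of the path. The whole step comes to a -83.3 kcal/mol reaction energy in electronic energy between the minima at the two ends of the path at B3LYP-D3(BJ)/def2-SVP in the gas phase. With the geometries unchanged, a better level, ωB97M-V/def2-TZVP, gives this step a reaction energy of -93.9 kcal/mol.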